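The groups on and next to the reacting atoms can be read off the drawn reaction, `[F:5][C:4][F:9].CCOC(C)(C)[C:3]#[CH:1]>>CCOC(C)(C)[C:3]1=[CH:1][C@:4]1([F:5])[F:9]`. Two molecules stand on the reactant side. In `[F:5][C:4][F:9]` the carbon C4 carries the two fluorine atoms F5 and F9, and these are its two bonds. In `CCOC(C)(C)[C:3]#[CH:1]` the triple bond joins C1 and C3. C1 is the terminal carbon and carries one hydrogen. C3 carries a carbon that bears two methyl groups and an ethoxy group, and this neighbouring carbon has no hydrogen of its own. The oxygen of the ethoxy group is attached to that neighbouring carbon and stands two bonds away from C3. The product side shows one molecule, `CCOC(C)(C)[C:3]1=[CH:1][C@:4]1([F:5])[F:9]`, which contains a three-membered ring.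

The step drawn here, read from left to right, is an addition of a singlet carbene to an alkyne (a cyclopropene forms).

The account of the step begins at C4, the atom from which both new bonds start. Two bonds form: C4-C1 and C4-C3. The bond C1-C3, triple in the drawn reactant, is double in the drawn product. The ring of the product is made up of C1, C3 and C4. The two ends of the triple bond are unlike in what they carry, so the two new bonds reach different surroundings: C4-C1 ends at the carbon with the hydrogen, and C4-C3 ends at the carbon with the substituted side chain. Each substituent stays where it was drawn. F5 and F9 remain on C4, the hydrogen remains on C1, and the side chain remains on C3. C4 has four neighbours in the product: F5, F9, C1 and C3. C1 has three, namely C3, C4 and the hydrogen. C3 also has three, namely C1, C4 and the first carbon of the side chain. The methyl groups, the ethoxy group and its oxygen are unchanged as drawn, and the reacting atoms are confined to C1, C3 and C4. Every atom of the two partners reappears in the product, and each structure is drawn with neutral atoms throughout.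

At B3LYP-D3(BJ)/def2-SVP in the gas phase: electronic energies, counted from the complex of the two partners; a bond's progress is the share made of its change in Wiberg bond order between the path's two ends. 9.2 kcal/mol is the barrier, -53.5 kcal/mol the reaction energy. At the saddle point C4-C1 measures 2.52 Å (bond order 0.35) and C4-C3 measures 1.95 Å (bond order 0.42). The 141 steps of its class, computed alike, have a median of 26% for how far the two forming bonds have come at the saddle point, and eight of ten lie between 19% and 36%; here it is 37% on the mean: this step lies at the upper edge of that span, within a point of its end. Up to a reaction energy of -64.2 kcal/mol, their median, these steps make up the more downhill half, with saddle points at a median of 25%; the other half at 31%: in this class the bonds have come less far at the saddle points of the more downhill steps; this step is of the less downhill half. Beside two other classes computed alike, from the most downhill on, each with its median reaction energy and the median of how far the bonds have come at its saddle points: this step's class, 141 steps: -64.2 kcal/mol, 26%; a 1,3-dipolar cycloaddition of a diazo compound to a thiocarbonyl group, 56 steps: -22.0 kcal/mol, 32%; an electrocyclic ring opening of a cyclobutene, 210 steps: -9.5 kcal/mol, 45%. In this step's class the bonds have come within 10 points of the class's median in eight of ten or more of the steps: so much to allow for on a next step of the class; less far the more downhill that next step is.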